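In `Br[C:9](/[CH:5]=[CH:8]/CCCC[CH:1]=[CH2:7])=[CH2:6]>>Br[C:9]1=[CH:5][C@H:8]2CCCC[C@@H:1]2[CH2:7][CH2:6]1` two bonds have to be made, C8-C1 and C6-C7, and no bond breaks. C1-C7, C8-C5 and C9-C6 each drop to a single bond, and C5-C9 rises to a double bond. Four methylene groups link C8 to C1 in the reactant, and the bromine stays on C9. The product has two fused six-membered rings.

As drawn, from left to right, this step is an intramolecular Diels-Alder reaction.

The saddle point of this step was optimised at B3LYP-D3(BJ)/def2-SVP in gas phase, as were the minima on both sides, and its ring fusion is trans. Every other level is a single-point energy on those structures. How high is the barrier at the level of the geometry itself? For the energies, what follows is electronic energy at B3LYP-D3(BJ)/def2-SVP in the gas phase, with each barrier counted from the reactant at its lowest located minimum, wherever nothing else is named. The reactant faces a barrier of 19.7 kcal/mol at B3LYP-D3(BJ)/def2-SVP in the gas phase, in electronic energy, above the reactant at its lowest located minimum.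

What does each other level give for this saddle point? Start with one functional and two basis sets. That pair opens with a barrier of 26.3 kcal/mol at B3LYP/def2-SVP//B3LYP-D3(BJ)/def2-SVP in the gas phase, in electronic energy, above the reactant at its lowest located minimum. The second basis set brings a barrier of 26.0 kcal/mol at B3LYP/6-31G(d)//B3LYP-D3(BJ)/def2-SVP in the gas phase, in electronic energy, above the reactant at its lowest located minimum. Another functional gives a barrier of 18.1 kcal/mol at PBE0-D3(BJ)/def2-SVP//B3LYP-D3(BJ)/def2-SVP in the gas phase, in electronic energy, above the reactant at its lowest located minimum. A further one gives a barrier of 23.3 kcal/mol at ωB97X-D/def2-SVP//B3LYP-D3(BJ)/def2-SVP in the gas phase, in electronic energy, above the reactant at its lowest located minimum. The remaining level changes functional and basis set at once, and it gives a barrier of 24.9 kcal/mol at M06-2X/def2-TZVP//B3LYP-D3(BJ)/def2-SVP in the gas phase, in electronic energy, above the reactant at its lowest located minimum.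

What separates the two ends of the step? The level of the geometry has a -43.7 kcal/mol reaction energy at B3LYP-D3(BJ)/def2-SVP in the gas phase, in electronic energy, between the reactant and the product, each at its lowest located minimum. In the order used for the barriers, the calculation then has a -38.7 kcal/mol reaction energy at B3LYP/def2-SVP//B3LYP-D3(BJ)/def2-SVP in the gas phase, in electronic energy, between the reactant and the product, each at its lowest located minimum and a -39.0 kcal/mol reaction energy at B3LYP/6-31G(d)//B3LYP-D3(BJ)/def2-SVP in the gas phase, in electronic energy, between the reactant and the product, each at its lowest located minimum. Next stand a -53.9 kcal/mol reaction energy at PBE0-D3(BJ)/def2-SVP//B3LYP-D3(BJ)/def2-SVP in the gas phase, in electronic energy, between the reactant and the product, each at its lowest located minimum and a -51.8 kcal/mol reaction energy at ωB97X-D/def2-SVP//B3LYP-D3(BJ)/def2-SVP in the gas phase, in electronic energy, between the reactant and the product, each at its lowest located minimum. The list closes with a -43.2 kcal/mol reaction energy at M06-2X/def2-TZVP//B3LYP-D3(BJ)/def2-SVP in the gas phase, in electronic energy, between the reactant and the product, each at its lowest located minimum.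

How far does each barrier lie from the one at the level of the geometry, and in which direction? Take the levels in the same order again. Going from B3LYP-D3(BJ)/def2-SVP to B3LYP/def2-SVP//B3LYP-D3(BJ)/def2-SVP, in electronic energy in the gas phase, raises the barrier, counted from the reactant at its lowest located minimum, by 6.6 kcal/mol. With the second basis set, going from B3LYP-D3(BJ)/def2-SVP to B3LYP/6-31G(d)//B3LYP-D3(BJ)/def2-SVP, in electronic energy in the gas phase, raises the barrier, counted from the reactant at its lowest located minimum, by 6.3 kcal/mol (this shift includes the effect of dropping the dispersion correction). Turning to the other functionals, going from B3LYP-D3(BJ)/def2-SVP to PBE0-D3(BJ)/def2-SVP//B3LYP-D3(BJ)/def2-SVP, in electronic energy in the gas phase, lowers the barrier, counted from the reactant at its lowest located minimum, by 1.6 kcal/mol. Then, going from B3LYP-D3(BJ)/def2-SVP to ωB97X-D/def2-SVP//B3LYP-D3(BJ)/def2-SVP, in electronic energy in the gas phase, raises the barrier, counted from the reactant at its lowest located minimum, by 3.6 kcal/mol. Finally, going from B3LYP-D3(BJ)/def2-SVP to M06-2X/def2-TZVP//B3LYP-D3(BJ)/def2-SVP, in electronic energy in the gas phase, raises the barrier, counted from the reactant at its lowest located minimum, by 5.2 kcal/mol.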